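Reading `COC(=O)[C:3]#[N+:9][N-:8]C.N#C[C:7](C#N)=[CH2:5]>>COC(=O)[C:3]1=[N:9][N:8](C)[C:7](C#N)(C#N)[CH2:5]1` for the bonds to make and break: C3-C5 and N8-C7 are the two to make. The step drawn here, read from left to right, is a 1,3-dipolar cycloaddition of a nitrile imine to an alkene. The left side holds two molecules and the right side holds one. The nitrile imine `COC(=O)[C:3]#[N+:9][N-:8]C` has three reacting atoms in a chain, C3, N9 and N8, with C3-N9 drawn as a triple bond, a formal plus charge on N9 and a formal minus charge on N8. The alkene `N#C[C:7](C#N)=[CH2:5]` contributes its double bond, C5-C7. The product `COC(=O)[C:3]1=[N:9][N:8](C)[C:7](C#N)(C#N)[CH2:5]1` carries no formal charges, and its five-membered ring runs C3, N9, N8, C7, C5. No link between two atoms is cut outright in the drawing: C3-N9 drops to a double bond and C5-C7 drops to a single bond. N9 is the one ring atom that receives no new partner. At the reacting atoms, the ester group stands on C3, the methyl group on N8 and two cyano groups on C7, while C5 is a methylene end with two hydrogens. The pairing as drawn places the ester-bearing carbon beside the methylene carbon in the ring, and the methyl-bearing nitrogen beside the carbon with the two cyano groups.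

In this class two molecules become one; geometries, harmonic frequencies and energies are all computed at B3LYP-D3(BJ)/def2-SVP in the gas phase; for both reaction energies the reactant side's energy is taken off the product side's: a difference between the separate, relaxed molecules of the two sides; each species counts as an ideal gas at 1 atm, 298.15 K. This step's reaction energy is -60.0 kcal/mol in electronic energy and -41.7 kcal/mol in free energy: a correction of +18.3 kcal/mol. +15.5 kcal/mol is the entropy term by itself: two freely moving molecules have become one, which trades translation and rotation for vibration; the rest of the correction, +2.8 kcal/mol, is zero-point energy and thermal enthalpy. Class aside, over 22,021 computed steps in which two molecules become one, none larger than 28 non-hydrogen atoms, the middle one of the corrections is +18.1 kcal/mol; four in five stay between +16.1 kcal/mol and +19.7 kcal/mol; for a similar step of a class not counted here: add 18.1 kcal/mol to its electronic reaction energy; margin 2.0 kcal/mol. That count is mostly of cycloadditions, though, and a whole class of any kind can lie outside its margin, often at about 15 kcal/mol. +19.0 kcal/mol is the median correction of 324 counted steps of this one class; four in five of them lie from +18.1 kcal/mol to +20.4 kcal/mol; the step told here stands inside that range. On a further step of the class the estimate of the reaction energy in free energy is its electronic reaction energy plus 19.0 kcal/mol, give or take 1.4 kcal/mol (how far that range reaches from its median); what the margin covers is the correction's spread, not the error of a reaction energy. Here the rule by the count of molecules yields -41.9 kcal/mol and the calculation -41.7 kcal/mol: a gap of 0.2 kcal/mol, inside that rule's margin of 2.0 kcal/mol. With the class known, -60.0 kcal/mol plus 19.0 kcal/mol comes to -41.0 kcal/mol, which leaves 0.7 kcal/mol to the computed -41.7 kcal/mol, inside the class's margin of 1.4 kcal/mol; here the coarser rule comes nearer.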